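Before any energy, what sits on the reacting atoms? The reaction as drawn is `CO[c:2]1o[cH:9][cH:5][cH:8]1.Fc1ccc(C[CH:4]=[O:1])cc1>>CO[C@:2]12O[C@H:9]([CH:5]=[CH:8]1)[C@H:4](Cc1ccc(F)cc1)[O:1]2`. In the furan, C2 carries the methoxy group beside the ring oxygen, and C9, on the far side of that oxygen, carries a hydrogen. In the aldehyde, C4 carries a hydrogen and a methylene group leading to a fluorophenyl ring, and O1 is doubly bonded to C4. The bonds C9-C4 and C2-O1 form; C4-O1, C9-C5 and C8-C2 each drop to a single bond, and C5-C8 rises to a double bond.

The step drawn here, read from left to right, is a hetero-Diels-Alder reaction of a diene with a heterodienophile.

What can be guessed from this alone? The forecaster reasoned that the methoxy group would push electron density into the ring. It judged an unactivated aldehyde to be a weak partner. It thought the group on C4 neither activating nor strongly conjugating. For the overall balance, the forecaster reasoned that the ring would give up its stabilization. It expected the new bonds to be paid for with a carbon-oxygen double bond and a ring pi bond. The products should still lie below the reactants on balance.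

What must be fixed before a number means anything? The setting, unless another is named: electronic energy, ωB97M-V/def2-TZVP//B3LYP-D3(BJ)/def2-SVP, the gas phase, with a barrier measured from the separated molecules. The saddle point is endo, and its reacting atoms form a ring of six atoms. For its height, the calculation arrives at a barrier that comes to 13.6 kcal/mol in electronic energy above the separated molecules at ωB97M-V/def2-TZVP//B3LYP-D3(BJ)/def2-SVP in the gas phase. As to that height, the blind forecast of 24.0 kcal/mol for the barrier in electronic energy above the separated molecules at ωB97M-V/def2-TZVP//B3LYP-D3(BJ)/def2-SVP in the gas phase turned out 10.4 kcal/mol too high.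

But which kind of energy is meant? Zero-point energy brings a barrier that comes to 15.4 kcal/mol in electronic energy with zero-point energy above the separated molecules at ωB97M-V/def2-TZVP//B3LYP-D3(BJ)/def2-SVP in the gas phase. Enthalpy brings a barrier that comes to 14.5 kcal/mol in enthalpy above the separated molecules at ωB97M-V/def2-TZVP//B3LYP-D3(BJ)/def2-SVP in the gas phase. Free energy brings a barrier that comes to 29.7 kcal/mol in free energy (harmonic, 1 atm) above the separated molecules at ωB97M-V/def2-TZVP//B3LYP-D3(BJ)/def2-SVP in the gas phase. The treatment of low modes after Grimme places the entropy of each vibration between that of a harmonic oscillator and that of a free rotor, the softer vibrations closer to the rotor, while zero-point energy and enthalpy stay harmonic. That treatment brings a barrier that comes to 30.1 kcal/mol in free energy (low modes after Grimme, 1 atm) above the separated molecules at ωB97M-V/def2-TZVP//B3LYP-D3(BJ)/def2-SVP in the gas phase. A change of standard state brings a barrier that comes to 27.8 kcal/mol in free energy (harmonic, 1 M) above the separated molecules at ωB97M-V/def2-TZVP//B3LYP-D3(BJ)/def2-SVP in the gas phase. With both changes, the calculation reaches a barrier that comes to 28.2 kcal/mol in free energy (low modes after Grimme, 1 M) above the separated molecules at ωB97M-V/def2-TZVP//B3LYP-D3(BJ)/def2-SVP in the gas phase.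

Does the choice of method matter? Keeping the structures of the saddle point and of the minima on both sides as B3LYP-D3(BJ)/def2-SVP gave them, the barrier in electronic energy above the separated molecules in the gas phase is 11.2 kcal/mol at B3LYP-D3(BJ)/def2-SVP, 11.4 kcal/mol at M06-2X/6-31G(d), 12.5 kcal/mol at ωB97X-D/def2-SVP and 13.6 kcal/mol at ωB97M-V/def2-TZVP. With B3LYP-D3(BJ)/def2-SVP as the reference, M06-2X/6-31G(d)//B3LYP-D3(BJ)/def2-SVP moves the barrier, counted from the separated molecules, by no more than 0.2 kcal/mol, in electronic energy in the gas phase: the two values count as about the same. In the same comparison, with B3LYP-D3(BJ)/def2-SVP as the reference, ωB97X-D/def2-SVP//B3LYP-D3(BJ)/def2-SVP gives a barrier, counted from the separated molecules, that is 1.3 kcal/mol higher, in electronic energy in the gas phase.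

Last comes the medium around the molecules, in four continuum settings. The barrier, counted from the separated molecules, rises by 1.3 kcal/mol on the way from the gas phase into a conductor-like polarizable continuum model of acetonitrile, at B3LYP-D3(BJ)/def2-SVP, in electronic energy. Next, the barrier, counted from the separated molecules, rises by 1.6 kcal/mol on the way from the gas phase into the SMD (solvation model based on density) continuum model of acetonitrile, at B3LYP-D3(BJ)/def2-SVP, in electronic energy. For the other solvent, the barrier, counted from the separated molecules, moves by 0.7 kcal/mol on the way from the gas phase into a conductor-like polarizable continuum model of toluene, at B3LYP-D3(BJ)/def2-SVP, in electronic energy: the two values count as about the same. In its second model, the barrier, counted from the separated molecules, rises by 1.2 kcal/mol on the way from the gas phase into the SMD (solvation model based on density) continuum model of toluene, at B3LYP-D3(BJ)/def2-SVP, in electronic energy.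

Where does the step lead? The molecules end with a reaction energy that comes to -7.1 kcal/mol in electronic energy between the separate, relaxed molecules of the two sides at ωB97M-V/def2-TZVP//B3LYP-D3(BJ)/def2-SVP in the gas phase. The blind forecast of -7.0 kcal/mol for the reaction energy in electronic energy between the separate, relaxed molecules of the two sides at ωB97M-V/def2-TZVP//B3LYP-D3(BJ)/def2-SVP in the gas phase turned out 0.1 kcal/mol too high, which counts as a hit. The path has a reaction energy that comes to -2.6 kcal/mol in electronic energy between the minima at the two ends of the path at ωB97M-V/def2-TZVP//B3LYP-D3(BJ)/def2-SVP in the gas phase. The geometry's own method has a reaction energy that comes to 4.5 kcal/mol in electronic energy between the minima at the two ends of the path at B3LYP-D3(BJ)/def2-SVP in the gas phase.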